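`C[C:1](=[CH2:8])[CH2:9][B-:5](F)(F)[N+:2](C)=[CH2:3]`

Boron B5 carries two fluorines and the methylene C9, and nitrogen N2 carries a methyl group and the methylene C3, in the step drawn as `C[C:1](=[CH2:8])[CH2:9][B-:5](F)(F)[N+:2](C)=[CH2:3]>>C[C:1]([CH2:8][CH2:3][N:2](C)[B:5](F)F)=[CH2:9]`. As drawn, from left to right, this step is a transfer of the allyl group from boron to the imine carbon within the adduct of an allylborane with an imine, over a ring of six, giving an aminoborane. In the reactant `[CH2:8]=[C:1](C)[CH2:9][B-:5](F)(F)[N+:2](=[CH2:3])C`, B5 and N2 are joined, with a formal negative charge on B5 and a formal positive charge on N2, and N2-C3 is drawn as a double bond. C9 is joined to C1, which also bears a methyl group and, through a double bond, the terminal methylene C8. C8-C3 forms and C9-B5 breaks. C8-C1 drops to a single bond, C1-C9 rises to a double bond, and N2-C3 drops to a single bond. At the saddle point the six atoms C1, C8, C3, N2, B5 and C9 make up a ring, in a boat shape. The product `[CH2:9]=[C:1](C)[CH2:8][CH2:3][N:2](C)[B:5](F)F` carries no formal charges: the new bond links C3 to C8, B5 now bears three substituents, and C9 is the terminal methylene on C1. Counted from the reactant at its lowest located minimum: electronic energies, gas phase, geometries from B3LYP-D3(BJ)/def2-SVP throughout. +3.6 kcal/mol: by so much this step's barrier moves from B3LYP-D3(BJ)/def2-SVP, 12.4 kcal/mol, to ωB97M-V/def2-TZVP, 16.0 kcal/mol. The class's own record, 192 steps computed alike: a median move of +3.8 kcal/mol, eight of ten from +2.8 kcal/mol to +4.7 kcal/mol: this step lies inside that span. The ωB97M-V/def2-TZVP barrier of a next step computed alike is estimated from its B3LYP-D3(BJ)/def2-SVP barrier by adding the class's median, and 1.0 kcal/mol is the allowance: no fewer than eight of ten counted steps lay within the allowance. Taken as it is, this step's barrier at B3LYP-D3(BJ)/def2-SVP misses the one at ωB97M-V/def2-TZVP by 3.6 kcal/mol; counting the median in, the sum is 16.2 kcal/mol, the distance 0.2 kcal/mol: within the allowance. The 192 steps counted include this step.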